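Which groups sit on the reacting carbons? The step as drawn is `COC/[CH:7]=[CH:4]/COC/[CH:9]=[CH:6]/[CH:3]=[CH2:2]>>COC[C@H:7]1[CH2:2][CH:3]=[CH:6][C@@H:9]2COC[C@@H:4]21`.

As drawn, from left to right, this step is an intramolecular Diels-Alder reaction.

What does the reactant hold? It is one open chain with three carbon-carbon double bonds and two ether oxygens. C2 is a methylene end, double-bonded to C3. C3 is joined to C6, and C6 is double-bonded to C9; these four carbons make up the diene. C9 bears a methylene group, whose oxygen leads through a second methylene group to C4. C4 is double-bonded to C7, and C7 carries a methoxymethyl group. Each of C3, C6, C9, C4 and C7 has one hydrogen.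

Which bonds change? C2-C7 forms, and C9-C4 forms. C3-C6 rises to a double bond. C2-C3 drops to a single bond, C6-C9 drops to a single bond, and C7-C4 drops to a single bond.

What does the product hold? The product `COC[C@H:7]1[CH2:2][CH:3]=[CH:6][C@@H:9]2COC[C@H:4]12` has two rings that share one bond: a six-membered ring of carbon atoms with one double bond, and a five-membered ring holding one oxygen. The shared bond is C9-C4. The ether link and C9-C4 make up the ring with the oxygen. C7, C9 and C4 are stereocentres as drawn.

Electronic energies in the gas phase are used throughout; reaction energies are differences between the reactant and the product, each at its lowest located minimum; one set of geometries, optimised at B3LYP-D3(BJ)/def2-SVP, serves both levels.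

At B3LYP-D3(BJ)/def2-SVP this step's reaction energy is -38.5 kcal/mol; at ωB97M-V/def2-TZVP it is -41.7 kcal/mol; that is a shift of -3.2 kcal/mol.

In this class, with 360 steps counted, the median shift is -3.7 kcal/mol, with eight of ten between -4.9 kcal/mol and -2.0 kcal/mol; among those counted, this step lies inside that span.

For a further step in this class, take 3.7 kcal/mol off its reaction energy at B3LYP-D3(BJ)/def2-SVP to estimate the one at ωB97M-V/def2-TZVP, usually to within 1.7 kcal/mol (how far that span reaches from its median); it is the shift's spread that the margin measures: how near either level comes to the true value is another matter.

Applied to this step, the rule turns -38.5 kcal/mol into -42.2 kcal/mol (less 3.7 kcal/mol); the calculation at ωB97M-V/def2-TZVP has -41.7 kcal/mol, 0.5 kcal/mol away, inside the margin.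

How often such an estimate holds was counted on some computed cases of the class; for further cases it may hold less often.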